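Notes to self on the regiochemistry of this cycloaddition. Start with what is drawn. The ylide `C[C:9]#[N+:6][CH2-:3]` has two carbon ends: C3 is a bare methylene carrying the formal negative charge, and C9 carries a methyl group and is triply bonded to N6, which holds the formal positive charge. The alkene `C[C:5]([N+](=O)[O-])=[CH2:4]` also has two unlike ends: C4 is a plain methylene, while C5 bears both a methyl group and the nitro group. Each partner has one substituted and one unsubstituted reacting carbon, and that gives two ways of lining them up.

The fork. On the substituted carbon at unsubstituted carbon path, C9-C4 forms and C3-C5 forms, which gives `C[C:9]1=[N:6][CH2:3][C@@:5](C)([N+](=O)[O-])[CH2:4]1`. On the substituted carbon at substituted carbon path, C9-C5 forms and C3-C4 forms, which gives `CC1=NCC[C@@]1(C)[N+](=O)[O-]`. Both products are five-membered rings with the methyl-bearing carbon doubly bonded to nitrogen. In the alkene, the double bond between the two reacting carbons drops to a single bond either way. The products differ in where the quaternary nitro carbon sits relative to the imine carbon.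

What would one say from the structures alone? The forecaster reasoned that C3 should be the nucleophilic end of the ylide and that C4 should be the electrophilic end of the nitroalkene. It reasoned that joining those two would let charge flow toward C5, where the nitro group could stabilise it. The forecaster thought that the other ring bond would still be weakly developed at the transition state, so that the substituents meeting there should matter little. For the rival alignment the forecaster argued that C3 would have to attack the wrong partner carbon, and that negative charge would be pushed onto the unstabilised methylene. The forecaster expected that the substituted carbon at substituted carbon path would have the lower barrier.

Convention for the energies: what follows is electronic energy at ωB97M-V/def2-TZVP on geometries from B3LYP-D3(BJ)/def2-SVP in the gas phase wherever nothing else is named, with each barrier counted from the separated molecules. On the two barriers, the blind forecast that the substituted carbon at substituted carbon path would have the lower barrier does not hold: the barrier in electronic energy above the separated molecules at ωB97M-V/def2-TZVP//B3LYP-D3(BJ)/def2-SVP in the gas phase on the substituted carbon at unsubstituted carbon path, -1.3 kcal/mol, and that on the substituted carbon at substituted carbon path, -1.2 kcal/mol, are about the same. Stated as a gap, the barrier in electronic energy above the separated molecules at ωB97M-V/def2-TZVP//B3LYP-D3(BJ)/def2-SVP in the gas phase of the substituted carbon at substituted carbon path and that of the substituted carbon at unsubstituted carbon path lie 0.1 kcal/mol apart, which counts as about the same. For the ranking, the substituted carbon at unsubstituted carbon path and the substituted carbon at substituted carbon path lie too close to name a winner.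

Both barriers are negative numbers against the separated molecules; I should remember that zero when rereading this. On the geometry's own footing, the barrier in electronic energy above the separated molecules at B3LYP-D3(BJ)/def2-SVP in the gas phase on the substituted carbon at unsubstituted carbon path, -5.3 kcal/mol, and that on the substituted carbon at substituted carbon path, -5.3 kcal/mol, are about the same.

Now the transition states themselves. For bookkeeping, the bond orders are of Wiberg's kind, in the IAO basis, at B3LYP-D3(BJ)/def2-SVP. On the substituted carbon at unsubstituted carbon path, C9-C4 has covered 21% of the way to its product bond order at the transition state of the substituted carbon at unsubstituted carbon path, and C3-C5 has covered 9% of the way to its product bond order. Turning to the substituted carbon at substituted carbon path, C9-C5 has covered 12% of the way to its product bond order at the transition state of the substituted carbon at substituted carbon path, and C3-C4 has covered 23% of the way to its product bond order. Side by side, the mean share of their change in bond order that the two forming bonds have made at the transition state of the substituted carbon at unsubstituted carbon path, 15%, and that at the transition state of the substituted carbon at substituted carbon path, 17%, are about the same. As to position along the path, the transition state is early in both paths. How evenly do the two new bonds develop in each case? In the calculation, the synchronicity at the transition state of the substituted carbon at unsubstituted carbon path, 0.61, is smaller than that at the transition state of the substituted carbon at substituted carbon path, 0.68.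

Finally the product side, where the two ring isomers can be set against each other: the reaction energy in electronic energy between the separate, relaxed molecules of the two sides at ωB97M-V/def2-TZVP//B3LYP-D3(BJ)/def2-SVP in the gas phase on the substituted carbon at unsubstituted carbon path, -79.9 kcal/mol, is lower than that on the substituted carbon at substituted carbon path, -78.7 kcal/mol.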